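Where between reactants and product does the saddle point of this step lie? The reaction as drawn is `C[C:5](C)=[O+:8][O-:1].CC(=O)OCC1([SH:3])CC1>>CC(=O)OCC1([S:3][C:5](C)(C)[O:8][OH:1])CC1`. The step drawn here, read from left to right, is an addition of the S-H bond of a single thiol molecule across a carbonyl oxide, computed in the gas phase. Partner A is `C[C:5](C)=[O+:8][O-:1]`, which bears O1, C5 and O8, and partner B is `CC(=O)OCC1([SH:3])CC1`, which bears H3 and S3. In partner A, C5 carries two methyl groups and a double bond to O8; O8 bears a formal positive charge and is bonded to O1, which bears a formal negative charge. Partner B contains a three-membered carbon ring. The ring carbon bonded to S3 also bears a methylene group linked to the ester group. Reading the two sides of the drawing, two bonds form, C5-S3 and O1-H3, and one breaks, S3-H3. C5-O8 drops to a single bond. For the bonds and atoms that follow, by bond order is meant the Wiberg bond order in the IAO basis, by charge the IAO charge, at B3LYP-D3(BJ)/def2-SVP.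

Is there any intermediate between the two ends? In the calculation, the path has a single stage. How long are the three bonds at the saddle point, and what has become of each? The optimised structure has lengths of 2.87 Å for C5-S3 and 1.37 Å for O1-H3 and 1.53 Å for S3-H3 at the transition state. Its bond orders are C5-S3 with a bond order of 0.18, O1-H3 with a bond order of 0.32 and S3-H3 with a bond order of 0.64. On average the three forming and breaking bonds stand at 26% of their change in bond order, and the saddle point is early. Does H3 leave S3 and reach O1 as one motion? Along the path O1-H3 and S3-H3 change together, and at the transition state, O1-H3 and S3-H3 are about equally far along. Which atoms carry the motion across the saddle point? The structure has a single imaginary frequency of 583i cm-1. O1-H3 makes up 61% of the stretching of the three forming and breaking bonds in the imaginary mode, and S3-H3 makes up 38% of the stretching of the three forming and breaking bonds in the imaginary mode. What charge do S3 and O1 carry on the way there? The reactant side has S3 with a charge of -0.13 e at the reactant end of the path and O1 with a charge of -0.47 e. The saddle point has S3 with a charge of -0.21 e at the transition state and O1 with a charge of -0.41 e.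

The remaining questions concern energy, and here the level is ωB97M-V/def2-TZVP//B3LYP-D3(BJ)/def2-SVP in the gas phase, energies are told in electronic energy and a barrier is measured from the complex of the two partners, save where something else is named. What does it cost to bend each partner into its shape at the saddle point? The electronic distortion energy of partner A at B3LYP-D3(BJ)/def2-SVP in the gas phase, 7.7 kcal/mol, is smaller than that of partner B, 12.5 kcal/mol. Set against this cost is an electronic interaction energy of -31.3 kcal/mol between the two distorted partners at the transition state at B3LYP-D3(BJ)/def2-SVP in the gas phase. How high is the climb? The computed step has a 7.7 kcal/mol barrier above the complex of the two partners, in electronic energy at ωB97M-V/def2-TZVP//B3LYP-D3(BJ)/def2-SVP in the gas phase. And where does the step end? The path closes with a reaction energy that comes to -31.0 kcal/mol between the minima at the two ends of the path, in electronic energy at ωB97M-V/def2-TZVP//B3LYP-D3(BJ)/def2-SVP in the gas phase.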